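`F/[CH:9]=[CH:3]/[CH:1]=[CH:4]/CCC[CH:6]=[CH2:2]`

Fluorine sits on C9, at one end of the conjugated chain C9, C3, C1, C4. A three-carbon tether on C4, at the other end of that chain, leads to C6, and C6 is double-bonded to C2, a terminal methylene end. The whole step reads `F/[CH:9]=[CH:3]/[CH:1]=[CH:4]/CCC[CH:6]=[CH2:2]>>F[C@H:9]1[CH2:2][C@H:6]2CCC[C@H:4]2[CH:1]=[CH:3]1`. The step drawn here, read from left to right, is an intramolecular Diels-Alder reaction. Two bonds form, C4-C6 and C9-C2. C4-C1, C3-C9 and C6-C2 each drop to a single bond, and C1-C3 rises to a double bond. The product `F[C@@H]1C=C[C@@H]2CCC[C@@H]2C1` holds a six-membered ring fused to a five-membered ring. At the saddle point the ring fusion is cis.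

The forecaster reasoned that the fluorine would leave the diene somewhat less reactive toward an unactivated alkene than an unsubstituted diene would be. The forecaster assumed that the tether would help through its entropic advantage. It reasoned that the barrier would lie somewhat above that of an activated partner. The forecaster expected the trade of pi bonds for sigma bonds to carry the reaction strongly downhill, and it thought that the cis-fused product and the lost conjugation would temper that slightly.

This discussion concerns one saddle point, whose barrier can be quoted as several numbers, each correct for its own choice of terms. Here the level is ωB97M-V/def2-TZVP//B3LYP-D3(BJ)/def2-SVP in the gas phase, energies are told in electronic energy and a barrier is measured from the reactant at its lowest located minimum, save where something else is named. The calculation gives a barrier of 26.5 kcal/mol in electronic energy above the reactant at its lowest located minimum at ωB97M-V/def2-TZVP//B3LYP-D3(BJ)/def2-SVP in the gas phase. On the height of this climb, the blind forecast of 26.0 kcal/mol for the barrier in electronic energy above the reactant at its lowest located minimum at ωB97M-V/def2-TZVP//B3LYP-D3(BJ)/def2-SVP in the gas phase proved 0.5 kcal/mol too low, which counts as a hit.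

The first correction brings a barrier of 27.4 kcal/mol in electronic energy with zero-point energy above the reactant at its lowest located minimum at ωB97M-V/def2-TZVP//B3LYP-D3(BJ)/def2-SVP in the gas phase. Next comes a barrier of 25.9 kcal/mol in enthalpy above the reactant at its lowest located minimum at ωB97M-V/def2-TZVP//B3LYP-D3(BJ)/def2-SVP in the gas phase. The free energy of activation is the free-energy difference between the saddle point and the reactant, with the thermal and entropic terms included for a chosen temperature and standard state. The harmonic treatment yields a barrier of 30.8 kcal/mol in free energy (harmonic, 1 atm) above the reactant at its lowest located minimum at ωB97M-V/def2-TZVP//B3LYP-D3(BJ)/def2-SVP in the gas phase. The other standard state yields a barrier of 30.8 kcal/mol in free energy (harmonic, 1 M) above the reactant at its lowest located minimum at ωB97M-V/def2-TZVP//B3LYP-D3(BJ)/def2-SVP in the gas phase. Treating the low modes after Grimme gives a barrier of 29.8 kcal/mol in free energy (low modes after Grimme, 1 atm) above the reactant at its lowest located minimum at ωB97M-V/def2-TZVP//B3LYP-D3(BJ)/def2-SVP in the gas phase. The same treatment at the other standard state returns a barrier of 29.8 kcal/mol in free energy (low modes after Grimme, 1 M) above the reactant at its lowest located minimum at ωB97M-V/def2-TZVP//B3LYP-D3(BJ)/def2-SVP in the gas phase.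

The second axis is the method applied to fixed structures. Side by side, with the saddle point and the minima on both sides kept as optimised at B3LYP-D3(BJ)/def2-SVP, the barrier in electronic energy above the reactant at its lowest located minimum in the gas phase comes to 21.5 kcal/mol at B3LYP-D3(BJ)/def2-SVP, 21.3 kcal/mol at B3LYP-D3(BJ)/6-31G(d), 24.4 kcal/mol at B3LYP-D3(BJ)/def2-TZVP, 21.3 kcal/mol at PBE0-D3(BJ)/def2-TZVP and 26.5 kcal/mol at ωB97M-V/def2-TZVP. Set against the geometry's own level, going from B3LYP-D3(BJ)/def2-SVP to B3LYP-D3(BJ)/6-31G(d)//B3LYP-D3(BJ)/def2-SVP, in electronic energy in the gas phase, moves the barrier, counted from the reactant at its lowest located minimum, by 0.2 kcal/mol: the two values count as about the same. In the second comparison, going from B3LYP-D3(BJ)/def2-SVP to B3LYP-D3(BJ)/def2-TZVP//B3LYP-D3(BJ)/def2-SVP, in electronic energy in the gas phase, raises the barrier, counted from the reactant at its lowest located minimum, by 2.9 kcal/mol. In the third comparison, going from B3LYP-D3(BJ)/def2-SVP to PBE0-D3(BJ)/def2-TZVP//B3LYP-D3(BJ)/def2-SVP, in electronic energy in the gas phase, moves the barrier, counted from the reactant at its lowest located minimum, by 0.2 kcal/mol: the two values count as about the same.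

Where the step leads is the last question. The path ends with a reaction energy that comes to -42.6 kcal/mol in electronic energy between the minima at the two ends of the path at ωB97M-V/def2-TZVP//B3LYP-D3(BJ)/def2-SVP in the gas phase. The geometry's own level has a reaction energy that comes to -38.4 kcal/mol in electronic energy between the minima at the two ends of the path at B3LYP-D3(BJ)/def2-SVP in the gas phase. The calculation also records a reaction energy that comes to -39.5 kcal/mol in electronic energy between the reactant and the product, each at its lowest located minimum at ωB97M-V/def2-TZVP//B3LYP-D3(BJ)/def2-SVP in the gas phase. The blind forecast of -36.0 kcal/mol for the reaction energy in electronic energy between the reactant and the product, each at its lowest located minimum at ωB97M-V/def2-TZVP//B3LYP-D3(BJ)/def2-SVP in the gas phase proved 3.5 kcal/mol too high.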